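Let us put the step on the board and read it slowly: `C[C:2](C)=[N+:7]=[N-:4].Fc1c(F)c(F)c(C[C:6]#[CH:5])c(F)c1F>>C[C:2]1(C)[N:7]=[N:4][C:6](Cc2c(F)c(F)c(F)c(F)c2F)=[CH:5]1`. On the left, C2 of the diazo compound carries two methyl groups. The chain runs from C2 through N7, which holds the formal positive charge, to N4, which holds the formal negative charge. On the right, C5 is the terminal alkyne carbon with its hydrogen, and C6, the inner alkyne carbon, carries a methylene group that ties it to a pentafluorophenyl ring.

As drawn, from left to right, this step is a 1,3-dipolar cycloaddition of a diazo compound to an alkyne.

Two bonds form, C2-C5 and N4-C6, and a ring of five atoms closes in the product as drawn. So the carbon with the two methyl groups meets the terminal carbon C5, and N4 meets C6, the carbon with the methylene group. C2-N7 drops to a single bond. C5-C6 is drawn triple on the left and double on the right.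

We optimise the saddle point and the minima on both sides at B3LYP-D3(BJ)/def2-SVP in the gas phase, and every other level we look at is a single point on those structures. At the saddle point the reacting atoms form a ring of five atoms. How high is the barrier at the level of the geometry? And what does each of the other levels give for this one saddle point and for the step as a whole?

Unless something else is named, an energy here is an electronic energy at B3LYP-D3(BJ)/def2-SVP in the gas phase and a barrier is counted from the separated molecules. For the level of the geometry, the calculation gives a barrier of 7.6 kcal/mol at B3LYP-D3(BJ)/def2-SVP in the gas phase, in electronic energy, above the separated molecules. The whole step comes to a reaction energy of -58.4 kcal/mol at B3LYP-D3(BJ)/def2-SVP in the gas phase, in electronic energy, between the separate, relaxed molecules of the two sides.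

Now we draw a column for the single points, one line for each level, and we leave the structures alone. The opening line holds a barrier of 9.9 kcal/mol at M06-2X/6-311+G(d,p)//B3LYP-D3(BJ)/def2-SVP in the gas phase, in electronic energy, above the separated molecules. Beside it we write a reaction energy of -59.8 kcal/mol at M06-2X/6-311+G(d,p)//B3LYP-D3(BJ)/def2-SVP in the gas phase, in electronic energy, between the separate, relaxed molecules of the two sides. From B3LYP-D3(BJ)/def2-SVP to M06-2X/6-311+G(d,p)//B3LYP-D3(BJ)/def2-SVP the barrier, counted from the separated molecules, rises by 2.3 kcal/mol; both barriers are in electronic energy in the gas phase.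

The second line holds a barrier of 10.5 kcal/mol at ωB97M-V/def2-TZVP//B3LYP-D3(BJ)/def2-SVP in the gas phase, in electronic energy, above the separated molecules. Its partner on that line is a reaction energy of -62.1 kcal/mol at ωB97M-V/def2-TZVP//B3LYP-D3(BJ)/def2-SVP in the gas phase, in electronic energy, between the separate, relaxed molecules of the two sides. From B3LYP-D3(BJ)/def2-SVP to ωB97M-V/def2-TZVP//B3LYP-D3(BJ)/def2-SVP the barrier, counted from the separated molecules, rises by 2.9 kcal/mol; both barriers are in electronic energy in the gas phase.

The two lines still empty share one functional and differ in basis set, so we write them one under the other. The upper of the two holds a barrier of 10.7 kcal/mol at ωB97X-D/def2-SVP//B3LYP-D3(BJ)/def2-SVP in the gas phase, in electronic energy, above the separated molecules. Next to it goes a reaction energy of -64.4 kcal/mol at ωB97X-D/def2-SVP//B3LYP-D3(BJ)/def2-SVP in the gas phase, in electronic energy, between the separate, relaxed molecules of the two sides. From B3LYP-D3(BJ)/def2-SVP to ωB97X-D/def2-SVP//B3LYP-D3(BJ)/def2-SVP the barrier, counted from the separated molecules, rises by 3.1 kcal/mol; both barriers are in electronic energy in the gas phase.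

The bottom line of the column holds a barrier of 13.4 kcal/mol at ωB97X-D/def2-TZVP//B3LYP-D3(BJ)/def2-SVP in the gas phase, in electronic energy, above the separated molecules. We finish that line with a reaction energy of -59.8 kcal/mol at ωB97X-D/def2-TZVP//B3LYP-D3(BJ)/def2-SVP in the gas phase, in electronic energy, between the separate, relaxed molecules of the two sides. From B3LYP-D3(BJ)/def2-SVP to ωB97X-D/def2-TZVP//B3LYP-D3(BJ)/def2-SVP the barrier, counted from the separated molecules, rises by 5.8 kcal/mol; both barriers are in electronic energy in the gas phase.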